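`CC[N+:4](=[CH2:5])[O-:6].N#CC[CH:9]=[CH2:2]`

Look at the ring of five reacting atoms: N4, C5, C9, C2 and O6. Three of them come from `CC[N+:4](=[CH2:5])[O-:6]`, where C5 is a methylene end doubly bonded to a positive N4, and N4 carries the negative O6 and an ethyl group. The other two come from `N#CC[CH:9]=[CH2:2]`, where C9 and C2 are the two alkene carbons and C9 holds the cyanomethyl group. What has to happen for the ring to close? C5-C9 forms and O6-C2 forms. Two bonds give way in the drawing as well: C5-N4 drops to a single bond, and C9-C2 drops to a single bond. The result is `CC[N:4]1[CH2:5][C@@H:9](CC#N)[CH2:2][O:6]1`, and the saddle point on the way to it has the endo shape.

Now you want to know how high the barrier is. Stop there and ask yourself two things. High above what? And according to which description of the electrons? A number without these two answers tells you nothing, and you need a convention to begin with. Here, barriers are counted from the separated molecules; unless something else is named they are given in electronic energy, in the gas phase, at ωB97M-V/def2-TZVP//B3LYP-D3(BJ)/def2-SVP. For this cycloaddition the calculation gives a 12.0 kcal/mol barrier in electronic energy above the separated molecules at ωB97M-V/def2-TZVP//B3LYP-D3(BJ)/def2-SVP in the gas phase.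

Where else can you start counting? Take the same saddle point and move only the starting point of the count. You then find a 17.6 kcal/mol barrier in electronic energy above the complex of the two partners at ωB97M-V/def2-TZVP//B3LYP-D3(BJ)/def2-SVP in the gas phase. How far apart are the two zeros at the level of the geometries themselves? There, counted from the complex of the two partners the barrier in electronic energy at B3LYP-D3(BJ)/def2-SVP in the gas phase is 7.6 kcal/mol higher than counted from the separated molecules. One caution: in a basis of this size each partner borrows the other's basis functions once the two are close, which lowers the complex and the transition state by a few kcal/mol against the separated molecules (basis-set superposition).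

Next, keep every geometry fixed and change only the level. What comes out? You see that on the geometries optimised at B3LYP-D3(BJ)/def2-SVP, the saddle point's and those of the minima on both sides, the barrier in electronic energy above the separated molecules in the gas phase comes to 6.7 kcal/mol at B3LYP-D3(BJ)/def2-SVP, 13.6 kcal/mol at B3LYP/6-31G(d), 12.5 kcal/mol at M06-2X/def2-TZVP, 9.1 kcal/mol at PBE0-D3(BJ)/def2-TZVP and 12.0 kcal/mol at ωB97M-V/def2-TZVP. Read against the geometry's own level, going from B3LYP-D3(BJ)/def2-SVP to B3LYP/6-31G(d)//B3LYP-D3(BJ)/def2-SVP, in electronic energy in the gas phase, raises the barrier, counted from the separated molecules, by 6.9 kcal/mol. Likewise, going from B3LYP-D3(BJ)/def2-SVP to M06-2X/def2-TZVP//B3LYP-D3(BJ)/def2-SVP, in electronic energy in the gas phase, raises the barrier, counted from the separated molecules, by 5.9 kcal/mol. For the third functional, going from B3LYP-D3(BJ)/def2-SVP to PBE0-D3(BJ)/def2-TZVP//B3LYP-D3(BJ)/def2-SVP, in electronic energy in the gas phase, raises the barrier, counted from the separated molecules, by 2.5 kcal/mol.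

What remains is the medium around the molecules, with two solvents and two continuum models for each. For toluene, going from the gas phase to a conductor-like polarizable continuum model of toluene at B3LYP-D3(BJ)/def2-SVP, in electronic energy, raises the barrier, counted from the separated molecules, by 1.9 kcal/mol, while going from the gas phase to the SMD (solvation model based on density) continuum model of toluene at B3LYP-D3(BJ)/def2-SVP, in electronic energy, raises the barrier, counted from the separated molecules, by 1.7 kcal/mol. For acetonitrile, going from the gas phase to a conductor-like polarizable continuum model of acetonitrile at B3LYP-D3(BJ)/def2-SVP, in electronic energy, raises the barrier, counted from the separated molecules, by 3.7 kcal/mol, and going from the gas phase to the SMD (solvation model based on density) continuum model of acetonitrile at B3LYP-D3(BJ)/def2-SVP, in electronic energy, raises the barrier, counted from the separated molecules, by 2.8 kcal/mol.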